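`CO[C:7]([O:1][CH2:9][C:5](c1cccc([N+](=O)[O-])c1)=[CH2:3])=[S:8]`

S8-C3 has to be made and O1-C9 has to be broken in `CO[C:7]([O:1][CH2:9][C:5](c1cccc([N+](=O)[O-])c1)=[CH2:3])=[S:8]>>CO[C:7](=[O:1])[S:8][CH2:3][C:5](c1cccc([N+](=O)[O-])c1)=[CH2:9]`.

The step drawn here, read from left to right, is a [3,3] rearrangement of an O-allylic thiono compound to the S-allylic thiolo compound, drawn as one step.

What is the molecule on the left of the arrow? Its carbon C7 carries a methoxy group, a single bond to O1 and a double bond to S8. O1 is joined to the methylene carbon C9, and C9 is joined to C5. C5 has a double bond to the terminal methylene carbon C3, and its remaining bond goes to a phenyl ring with a nitro group in the meta position. S8 and C3 are the two ends of a six-atom chain.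

What happens around C7 on the way to the molecule on the right? C7-O1 rises to a double bond and S8-C7 drops to a single bond. The new bond S8-C3 ties the sulfur to the methylene carbon C3, and the sulfur now has two neighbours, C7 and C3. O1 has C7 as its one neighbour.

What happens along the carbon chain? C5-C3 drops to a single bond and C9-C5 rises to a double bond. C9, with O1-C9 gone, is the terminal methylene carbon on the right.

What sits on the three chain carbons? C3 and C9 each carry two hydrogens, and C5 carries none.

All energies are electronic energies in the gas phase; one set of geometries, optimised at B3LYP-D3(BJ)/def2-SVP, serves both levels; reaction energies are differences between the reactant and the product, each at its lowest located minimum. At M06-2X/def2-TZVP this step's reaction energy is -15.1 kcal/mol; at ωB97M-V/def2-TZVP it is -16.6 kcal/mol: the reaction energy shifts by -1.5 kcal/mol. Within the class, over 344 counted steps, the median shift is -1.4 kcal/mol, with eight of ten between -1.8 kcal/mol and -1.1 kcal/mol; this step is among those counted and lies inside that span. Given a further step of the class, the class's rule gives its reaction energy at ωB97M-V/def2-TZVP as the one at M06-2X/def2-TZVP less 1.4 kcal/mol, allowing 0.4 kcal/mol, as far as that span reaches from the median; what the margin covers is the shift's spread among the counted steps, not the error of either level. For this step the rule yields -15.1 kcal/mol less 1.4 kcal/mol, that is -16.5 kcal/mol; at ωB97M-V/def2-TZVP the calculation gives -16.6 kcal/mol; the difference, 0.1 kcal/mol, is inside the margin.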